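What happens at each atom when this diazo compound meets this alkene, and how high is the barrier?

Begin with the groups that sit on the reacting atoms, in the reaction as drawn: `C[CH:4]=[N+:6]=[N-:5].CC(=O)O[CH:8]=[C:7](C)C>>CC(=O)O[C@H:8]1[C@@H:4](C)[N:6]=[N:5][C:7]1(C)C`. As drawn, from left to right, this step is a 1,3-dipolar cycloaddition of a diazo compound to an alkene.

Take the diazo compound, `C[CH:4]=[N+:6]=[N-:5]`, to start with. Its carbon, C4, carries a methyl group and one hydrogen and is doubly bonded to N6. N6 bears the formal positive charge and is joined in turn to the terminal nitrogen, N5, which bears the formal negative charge.

Now the alkene, `CC(=O)O[CH:8]=[C:7](C)C`. The two carbons of its double bond carry different groups. C8 carries one hydrogen and the oxygen of an acetate group, and C7 carries two methyl groups and no hydrogen. The acetate group, with its carbonyl, takes no part in the bond changes.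

Two bonds form between the molecules. C4-C8 forms between the diazo carbon and the carbon that bears the acetate oxygen. N5-C7 forms between the terminal nitrogen and the carbon that bears the two methyl groups. C4-N6 drops to a single bond, and C8-C7 drops to a single bond.

The product, `CC(=O)O[C@H:8]1[C@@H:4](C)[N:6]=[N:5][C:7]1(C)C`, is a five-membered ring of three carbons and two nitrogens, with a nitrogen-nitrogen double bond in the ring and neutral nitrogens. The methyl group and hydrogen stay on C4, the acetate oxygen and hydrogen on C8, and the two methyl groups on C7. C4 and C8 are now stereocentres, each drawn with a defined configuration.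

The geometries come from B3LYP-D3(BJ)/def2-SVP; the barriers, electronic energies in the gas phase, count from the separated molecules. Between B3LYP-D3(BJ)/def2-SVP and B3LYP-D3(BJ)/def2-TZVP this step's barrier moves by +3.0 kcal/mol: from 11.9 kcal/mol to 14.9 kcal/mol. Among the 633 steps of its class computed alike the median move is +2.9 kcal/mol; between +2.1 kcal/mol and +4.3 kcal/mol lie eight of ten: this step lies inside that span. What to allow for on a next step of this class computed alike: 1.4 kcal/mol around the barrier at B3LYP-D3(BJ)/def2-SVP with the class's median added, as in eight of ten or more of these steps. For this step the sum is 14.8 kcal/mol and the barrier at B3LYP-D3(BJ)/def2-TZVP 14.9 kcal/mol: 0.1 kcal/mol apart, within the allowance.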